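On seeing `C=[C:1]([CH3:8])[CH:9](C)[N:5]=O` and its two products, `C=[C:1]=[CH:9]C` and `O=[N:5][CH3:8]`, the forecaster thought of a methyl group that has to travel. As drawn, the methyl carbon C8 leaves C1 and is taken up by the nitroso nitrogen N5, and N5 gives up its bond to C9. The four reacting atoms C1, C9, N5 and C8 form a ring of four atoms at the transition state. The forecaster reasoned that the methyl carbon would have to bridge two centres with a single atom between them. It reasoned that a saturated carbon has neither a lone pair nor a pi orbital to support such a bridging position. The forecaster judged that the nitrogen could accept the incoming carbon reasonably, and that the developing allene would lend some pull. Neither help was expected to offset the cost of the shift, so the forecaster expected a barrier above those of ordinary pericyclic reactions.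

For the geometry, the forecaster pictured the methyl group roughly midway between its old and its new partner. Both partial bonds to nitrogen were expected to be long, with C9-N5 expected to be stretched to about the same degree as C8-N5. The forecaster thought that the bond changes would be about midway and that the carbon skeleton would be only partly straightened toward the allene. The transition state should therefore be central.

The optimised saddle point carries a single imaginary frequency of 554i cm-1, and the path runs in one stage. Its geometry can be taken bond by bond, beginning with the bond that forms. In the calculation the methyl carbon approaches nitrogen to a C8-N5 distance of 1.96 Å at the transition state, on the way to a C8-N5 distance of 1.48 Å at the product end of the path. The blind forecast of 2.10 Å for C8-N5 at the transition state was 0.14 Å too long, which counts as a hit. The bond that the methyl group gives up starts from a C8-C1 distance of 1.50 Å at the reactant end of the path and stands at a C8-C1 distance of 2.24 Å at the transition state. For the other bond to nitrogen the computed path begins with a C9-N5 distance of 1.52 Å at the reactant end of the path and reaches a C9-N5 distance of 1.76 Å at the transition state. On that length, the forecast of 2.05 Å for C9-N5 was 0.29 Å too long.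

How far have the bonds come at this point? A convention is needed for the answer: bond orders are Wiberg bond orders in the IAO basis and charges are IAO charges, at B3LYP-D3(BJ)/def2-SVP. By this count, C8-C1 has covered 68% of the way to its product bond order at the transition state, and C8-N5 has covered 50% of the way to its product bond order. Next, C9-N5 has covered 33% of the way to its product bond order. Between C1 and C9, where the allene takes shape, the saddle point has C9-C1 with a bond order of 1.22. On average the three forming and breaking bonds stand at 50% of their change in bond order, and the structure shows a synchronicity of 0.83 at the transition state. As to the position of the saddle point, the blind forecast that the transition state would be central holds: the transition state is central.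

The energies remain, and for them the level is ωB97M-V/def2-TZVP//B3LYP-D3(BJ)/def2-SVP in the gas phase and the energies are given in electronic energy, unless something else is named; a barrier is counted from the minimum at the reactant end of the path. The two fragments lie at a reaction energy in electronic energy between the minima at the two ends of the path at ωB97M-V/def2-TZVP//B3LYP-D3(BJ)/def2-SVP in the gas phase that comes to 34.6 kcal/mol. The climb was evaluated with three functionals: keeping the structures of the saddle point and of the minima on both sides as B3LYP-D3(BJ)/def2-SVP gave them, the barrier in electronic energy above the minimum at the reactant end of the path in the gas phase is 78.2 kcal/mol at B3LYP-D3(BJ)/def2-SVP, 85.9 kcal/mol at M06-2X/def2-TZVP and 86.3 kcal/mol at ωB97M-V/def2-TZVP. The blind forecast of 62.0 kcal/mol for the barrier in electronic energy above the minimum at the reactant end of the path at ωB97M-V/def2-TZVP//B3LYP-D3(BJ)/def2-SVP in the gas phase was 24.3 kcal/mol too low.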